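What could the forecaster see, and what was hidden from it? It saw the drawn structures, the list of bonds that change, and the method to be used. It saw no energy, no length, no bond order. The reactant is `C=C[C@H](O)C(=C)NN`, written with its labels as `C=[CH:5][C@H:1](O)[C:7](=C)[NH:2]N`. The carbinol carbon C1 carries the hydroxyl group, the vinyl carbon C5 and the carbon C7. C7 in turn bears a terminal methylene group and the hydrazinyl nitrogen N2. The products are `C=[C:7]=[CH:1]O` and `C=[CH:5][NH:2]N`. Reading one side against the other, N2-C5 forms, C1-C5 breaks and N2-C7 breaks. The four reacting atoms C1, C5, N2 and C7 make up a ring of four atoms at the saddle point.

What did the forecaster make of this? The forecaster reasoned that a cyclic array of four centres overlaps poorly, so the barrier should be high. It thought that the lone pair on the hydrazinyl nitrogen and the hydroxyl group on C1 would soften that cost. It reasoned that splitting one molecule into two would pay nothing back, and it expected a barrier tempered by these helps all the same. On geometry, the forecaster expected C1-C5 to be stretched substantially at the saddle point, since it thought that the carbon-carbon cleavage would trail the migration of nitrogen. The forecaster judged N2-C7 to be weaker and polar, and it expected that bond to be stretched as well, though somewhat less. With all three bonds partly made or broken, the transition state should sit midway.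

What has to be known before anything else? The geometry of the saddle point, bond by bond. The bond between the carbinol carbon and the vinyl carbon starts from a C1-C5 distance of 1.51 Å at the reactant end of the path, and the optimised saddle point has a C1-C5 distance of 2.08 Å at the transition state. On that stretch, the forecast of 2.15 Å for C1-C5 came out 0.07 Å too long, which counts as a hit.

How does the old bond to nitrogen stand? In the calculation it starts from an N2-C7 distance of 1.40 Å at the reactant end of the path and is found with an N2-C7 distance of 1.47 Å at the transition state. The forecast of 1.95 Å for N2-C7 came out 0.48 Å too long. The new bond to nitrogen completes the ring: the computed structure shows an N2-C5 distance of 1.59 Å, to be set against an N2-C5 distance of 1.38 Å at the product end of the path.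

Lengths alone do not say how far each bond has changed, and a second measure is needed. A convention is due here: by bond order is meant the Wiberg bond order in the IAO basis, by charge the IAO charge. By that measure N2-C5 has covered 66% of the way to its product bond order at the transition state, and C1-C5 has covered 55% of the way to its product bond order. For the old nitrogen bond, N2-C7 has covered 18% of the way to its product bond order. The two breaking bonds can be set side by side: the bond order of C1-C5 at the transition state, 0.45, is smaller than that of N2-C7, 0.92. How evenly is the change spread over the ring? The calculation assigns a synchronicity of 0.69 at the transition state, and the three forming and breaking bonds have made 46% of their change in bond order on average at the transition state. As to where the saddle point lies along the path, the blind forecast that the transition state would be central holds: this is a central transition state.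

How high is the climb, and from where is it counted? The convention comes before the number: barriers are counted from the minimum at the reactant end of the path; unless something else is named they are given in electronic energy, in the gas phase, at B3LYP-D3(BJ)/def2-SVP. Do other functionals place the saddle point elsewhere in energy? One of them yields a barrier of 83.8 kcal/mol in electronic energy above the minimum at the reactant end of the path at M06-2X/def2-TZVP//B3LYP-D3(BJ)/def2-SVP in the gas phase. Another yields a barrier of 84.7 kcal/mol in electronic energy above the minimum at the reactant end of the path at ωB97M-V/def2-TZVP//B3LYP-D3(BJ)/def2-SVP in the gas phase. Between the two ends of the path the calculation finds a reaction energy of 27.7 kcal/mol in electronic energy between the minima at the two ends of the path at B3LYP-D3(BJ)/def2-SVP in the gas phase. At the level of the geometry itself the step has a barrier of 80.6 kcal/mol in electronic energy above the minimum at the reactant end of the path at B3LYP-D3(BJ)/def2-SVP in the gas phase. Against this number, the blind forecast of 43.0 kcal/mol for the barrier in electronic energy above the minimum at the reactant end of the path at B3LYP-D3(BJ)/def2-SVP in the gas phase came out 37.6 kcal/mol too low.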